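Q: Can you take me through this step, atom by atom, before we come to its reaction energy?

A: Start with what sits at the reacting atoms in the drawing: `[CH2:4]=[O+:3][O-:8].c1cc([CH:9]=[CH2:7])co1>>c1cc([C@@H:9]2[O:8][O:3][CH2:4][CH2:7]2)co1`. The step drawn here, read from left to right, is a 1,3-dipolar cycloaddition of a carbonyl oxide to an alkene. The left side holds two molecules. `[CH2:4]=[O+:3][O-:8]` is the carbonyl oxide, a chain of three heavy atoms: C4 is a methylene end, O3 in the middle carries the positive formal charge, and O8 at the other end carries the negative one. `[CH2:7]=[CH:9]c1ccoc1` is the alkene, a furan ring with a vinyl group on it. C7 is the methylene end of that vinyl group, and C9 is its inner carbon, the one that bears the furan ring, attached at a beta position of that ring. Two bonds form. C4-C7 forms between the two methylene ends, and O8-C9 forms between the negative oxygen and the carbon bearing the furan ring. C4-O3 drops to a single bond, and C7-C9 drops to a single bond. The formal charges on O3 and O8 are gone on the right side. The product `c1cc([C@H:9]2[CH2:7][CH2:4][O:3][O:8]2)co1` is one molecule, a saturated five-membered ring of three carbons and two neighbouring oxygens, with a furan ring as its substituent. C9 is a stereocentre there, drawn with one configuration.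

Both reaction energies are taken between the separate, relaxed molecules of the two sides, the reactant side's energy being taken off the product side's; throughout this class two molecules become one; a single level serves throughout, B3LYP-D3(BJ)/def2-SVP in the gas phase, for geometries and harmonic frequencies too; free energies are for ideal gases at 298.15 K, each species at 1 atm. The correction of this step is +17.6 kcal/mol: its reaction energy is -64.9 kcal/mol in electronic energy and -47.3 kcal/mol in free energy. By itself the entropy term is +13.6 kcal/mol: of two molecules' translation and rotation only one molecule's is left in the product; zero-point energy and thermal enthalpy make up the other +4.0 kcal/mol of the correction. Over all 22,021 computed steps in which two molecules become one, whatever their class, none larger than 28 non-hydrogen atoms, around a median of +18.1 kcal/mol, four in five of the corrections lie from +16.1 kcal/mol to +19.7 kcal/mol; a step of an unknown class can go by this: add 18.1 kcal/mol to its electronic reaction energy, give or take 2.0 kcal/mol. That count is mostly of cycloadditions, though, and a whole class of any kind can lie outside its margin, often at about 15 kcal/mol. The 241 steps counted for this class have their median correction at +17.9 kcal/mol, and four in five of the corrections lie between +17.2 kcal/mol and +18.6 kcal/mol; the step told here stands inside that range. With the class known, add 17.9 kcal/mol to a further step's electronic reaction energy to get the one in free energy, with a margin of 0.7 kcal/mol, that range's farthest reach from its median; the two margins come from how far the corrections scatter; the error of the level itself is in neither. On this step, by the count of molecules alone, -64.9 kcal/mol plus 18.1 kcal/mol gives -46.8 kcal/mol, 0.5 kcal/mol from the computed -47.3 kcal/mol: inside the count's margin of 2.0 kcal/mol. With the class known, -64.9 kcal/mol plus 17.9 kcal/mol comes to -47.0 kcal/mol, which leaves 0.3 kcal/mol to the computed -47.3 kcal/mol, inside the class's margin of 0.7 kcal/mol; of the two the class's rule lands nearer.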